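Notes to self on this one. Bonds to make in `FC(F)(F)[C:4]([CH:2]=[C:6]=[O:7])=[O:10].C[Si](C)(C)[C:5]#[CH:3]>>C[Si](C)(C)[c:5]1[c:6](=[O:7])[cH:2][c:4](C(F)(F)F)[o:10][cH:3]1`: O10-C3 and C6-C5, and the drawing has no bond that breaks outright.

Reading the left side: the ketene carbon C6 carries O7 and is double-bonded to C2, C2 is joined to C4, and C4 holds the trifluoromethyl group and the carbonyl oxygen O10. The ends of that chain, O10 and C6, are the two atoms that take on new bonds. The alkyne is C3-C5, with hydrogen on C3 and the trimethylsilyl group on C5. O10 bonds to C3 and C6 bonds to C5, so a six-membered ring closes, running O10, C3, C5, C6, C2, C4. In the drawn product C4-C2 rises to a double bond, O10-C4 drops to a single bond and C2-C6 drops to a single bond, while C3-C5 goes from triple to double. The step drawn here, read from left to right, is a [4+2] cycloaddition of an alpha-oxoketene with an alkyne to a 4H-pyran-4-one.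

The saddle point and the minima on both sides were optimised at B3LYP-D3(BJ)/def2-SVP in the gas phase, and every other level in these notes is a single point on those structures. Open questions: how high is the barrier at that level, what does swapping the basis set do to it, and what does swapping the functional do? Convention for everything below: unless something else is named, an energy here is an electronic energy at B3LYP-D3(BJ)/def2-SVP in the gas phase, and a barrier is counted from the separated molecules.

Shifts before barriers. For the basis set alone, in electronic energy in the gas phase, the change from B3LYP-D3(BJ)/def2-SVP to B3LYP-D3(BJ)/def2-TZVP//B3LYP-D3(BJ)/def2-SVP raises the barrier, counted from the separated molecules, by 4.0 kcal/mol. Now a second functional with the original basis set: in electronic energy in the gas phase, the change from B3LYP-D3(BJ)/def2-SVP to PBE0-D3(BJ)/def2-SVP//B3LYP-D3(BJ)/def2-SVP moves the barrier, counted from the separated molecules, by 0.6 kcal/mol, which counts as about the same. A third functional, again with the original basis set, comes next: in electronic energy in the gas phase, the change from B3LYP-D3(BJ)/def2-SVP to ωB97X-D/def2-SVP//B3LYP-D3(BJ)/def2-SVP raises the barrier, counted from the separated molecules, by 5.5 kcal/mol. That third functional with the other basis set is the next case: in electronic energy in the gas phase, the change from B3LYP-D3(BJ)/def2-SVP to ωB97X-D/def2-TZVP//B3LYP-D3(BJ)/def2-SVP raises the barrier, counted from the separated molecules, by 9.5 kcal/mol. For a fourth functional, in electronic energy in the gas phase, the change from B3LYP-D3(BJ)/def2-SVP to ωB97M-V/def2-TZVP//B3LYP-D3(BJ)/def2-SVP raises the barrier, counted from the separated molecules, by 8.1 kcal/mol.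

Now the barriers themselves, in that order. The calculation starts from a barrier of 9.3 kcal/mol in electronic energy above the separated molecules at B3LYP-D3(BJ)/def2-SVP in the gas phase. Beside it stands a barrier of 13.3 kcal/mol in electronic energy above the separated molecules at B3LYP-D3(BJ)/def2-TZVP//B3LYP-D3(BJ)/def2-SVP in the gas phase. Then comes a barrier of 8.7 kcal/mol in electronic energy above the separated molecules at PBE0-D3(BJ)/def2-SVP//B3LYP-D3(BJ)/def2-SVP in the gas phase. Next in line is a barrier of 14.8 kcal/mol in electronic energy above the separated molecules at ωB97X-D/def2-SVP//B3LYP-D3(BJ)/def2-SVP in the gas phase. After that I note a barrier of 18.8 kcal/mol in electronic energy above the separated molecules at ωB97X-D/def2-TZVP//B3LYP-D3(BJ)/def2-SVP in the gas phase. The final entry is a barrier of 17.4 kcal/mol in electronic energy above the separated molecules at ωB97M-V/def2-TZVP//B3LYP-D3(BJ)/def2-SVP in the gas phase.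

How much energy separates the two sides of the step at each of these levels? The computed values open with a -60.3 kcal/mol reaction energy in electronic energy between the separate, relaxed molecules of the two sides at B3LYP-D3(BJ)/def2-SVP in the gas phase. Beside it stands a -50.9 kcal/mol reaction energy in electronic energy between the separate, relaxed molecules of the two sides at B3LYP-D3(BJ)/def2-TZVP//B3LYP-D3(BJ)/def2-SVP in the gas phase. Then comes a -68.0 kcal/mol reaction energy in electronic energy between the separate, relaxed molecules of the two sides at PBE0-D3(BJ)/def2-SVP//B3LYP-D3(BJ)/def2-SVP in the gas phase. Next in line is a -61.7 kcal/mol reaction energy in electronic energy between the separate, relaxed molecules of the two sides at ωB97X-D/def2-SVP//B3LYP-D3(BJ)/def2-SVP in the gas phase. After that I note a -52.6 kcal/mol reaction energy in electronic energy between the separate, relaxed molecules of the two sides at ωB97X-D/def2-TZVP//B3LYP-D3(BJ)/def2-SVP in the gas phase. The final entry is a -52.4 kcal/mol reaction energy in electronic energy between the separate, relaxed molecules of the two sides at ωB97M-V/def2-TZVP//B3LYP-D3(BJ)/def2-SVP in the gas phase.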